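Which groups sit on the reacting atoms? The diazo compound is `CC(=O)[CH:5]=[N+:1]=[N-:7]`: C5 bears an acetyl group and one hydrogen, and it is bonded to N1, which is bonded to the terminal N7. The alkyne is `c1cc(C[C:6]#[CH:9])co1`: C9 bears one hydrogen, and C6 bears a methylene group that leads to a furan ring.

What has to be settled is which alkyne carbon meets C5 and which meets N7. Two pairings exist. In the path named substituted carbon at carbon, `CC(=O)[CH:5]=[N+:1]=[N-:7].c1cc(C[C:6]#[CH:9])co1>>CC(=O)[C@H:5]1[N:1]=[N:7][CH:9]=[C:6]1Cc1ccoc1`, C5-C6 and N7-C9 form. In the path named substituted carbon at nitrogen, `CC(=O)[CH:5]=[N+:1]=[N-:7].c1cc(C[C:6]#[CH:9])co1>>CC(=O)[C@@H:5]1[N:1]=[N:7][C:6](Cc2ccoc2)=[CH:9]1`, C5-C9 and N7-C6 form. Each path makes two new bonds and closes a five-membered ring. C5-N1 drops to a single bond and C6-C9 drops to a double bond on both. The methylene-bearing C6 ends up bonded to C5 in one product and to N7 in the other.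

What could the structures alone suggest? The forecaster reasoned that the unsubstituted C9 would be the more exposed site and the better orbital match for attack by C5. It reasoned that C6 should suit N7, the small end of the dipole. The forecaster thought that a bond from C5 to C6 would bring the two substituted carbons together and misalign the larger orbital coefficients. The forecaster expected that the substituted carbon at nitrogen path would have the lower barrier.

Energies are given in electronic energy at ωB97M-V/def2-TZVP//B3LYP-D3(BJ)/def2-SVP in the gas phase and a barrier is counted from the separated molecules, unless something else is named. The blind forecast that the substituted carbon at nitrogen path would have the lower barrier does not hold: the barrier in electronic energy above the separated molecules at ωB97M-V/def2-TZVP//B3LYP-D3(BJ)/def2-SVP in the gas phase on the substituted carbon at nitrogen path, 17.0 kcal/mol, and that on the substituted carbon at carbon path, 16.5 kcal/mol, are about the same.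

How wide is the gap, taken on its own? The barrier in electronic energy above the separated molecules at ωB97M-V/def2-TZVP//B3LYP-D3(BJ)/def2-SVP in the gas phase of the substituted carbon at carbon path and that of the substituted carbon at nitrogen path lie 0.5 kcal/mol apart, which counts as about the same. Can a path be named from it? The substituted carbon at carbon path and the substituted carbon at nitrogen path lie too close to name a winner.

What, then, can be asked of the transition states themselves? In each of them the reacting atoms form a ring of five atoms, and the carbonyl group on C5 is s-trans. For the state of the bonds a measure is needed: bond orders are Wiberg bond orders in the IAO basis, at B3LYP-D3(BJ)/def2-SVP.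

How far have the forming bonds come on the substituted carbon at carbon path? C5-C6 stands at 29% of its change in bond order at the transition state of the substituted carbon at carbon path, and N7-C9 stands at 28% of its change in bond order. At the transition state of the substituted carbon at carbon path, C5-C6 and N7-C9 are about equally far along. And on the substituted carbon at nitrogen path? C5-C9 stands at 31% of its change in bond order at the transition state of the substituted carbon at nitrogen path, and N7-C6 stands at 25% of its change in bond order.

Do the two paths differ in overall progress? The mean share of their change in bond order that the two forming bonds have made at the transition state of the substituted carbon at nitrogen path, 28%, and that at the transition state of the substituted carbon at carbon path, 29%, are about the same. Does either transition state stand close to its product? The transition state is early in both paths. How evenly do the two new bonds share the work on each path? The synchronicity at the transition state of the substituted carbon at nitrogen path, 0.90, is smaller than that at the transition state of the substituted carbon at carbon path, 0.99.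

What about the two ends of the reaction, the separated molecules and the two rings? The reaction energy in electronic energy between the separate, relaxed molecules of the two sides at ωB97M-V/def2-TZVP//B3LYP-D3(BJ)/def2-SVP in the gas phase on the substituted carbon at nitrogen path, -51.3 kcal/mol, and that on the substituted carbon at carbon path, -51.4 kcal/mol, are about the same.

One check remains: what does the level used for the geometries give for these same two saddle points? The barrier in electronic energy above the separated molecules at B3LYP-D3(BJ)/def2-SVP in the gas phase on the substituted carbon at nitrogen path, 13.3 kcal/mol, is higher than that on the substituted carbon at carbon path, 11.3 kcal/mol.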